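The reactant `C=[C:5]1N=[CH:9][O:1][C:3]1=O` is a five-membered ring. Going round it, C5 is joined to a nitrogen, the nitrogen is doubly bonded to C9, C9 carries one hydrogen and is singly bonded to the ring oxygen O1, and O1 is bonded to C3. C3 bears a carbonyl oxygen outside the ring and is joined back to C5. C5 also carries a methylene group through a double bond that points out of the ring.

What has to happen to reach `O=[C:3]=[O:1]` and `C=[C:5]1[CH:9]=N1`? C3 and O1 leave with the carbonyl oxygen as carbon dioxide. For that, C9-O1 breaks and C3-C5 breaks. The atoms that stay are C5, the nitrogen and C9, and C5-C9 forms, so a three-membered ring closes. The methylene group stays on C5. The reacting atoms C5, C9, O1 and C3 make up a ring of four atoms at the transition state.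

What would one expect from the structures alone? The forecaster reasoned that the breaking bonds are ordinary lactone single bonds and that the small product ring is costly to build. It expected that cost to be paid ahead of any gain from the released carbon dioxide, and it guessed the barrier on those grounds. The forecaster thought that C9-O1 would stretch first, since the neighbouring nitrogen should support positive character on C9. Only then would C5 swing toward C9 while the carbon dioxide fragment is released. The forecaster pictured a path in two stages under one transition state, the opening of the carbon-oxygen bond and then ring contraction coupled to decarboxylation. It expected a late transition state, since the small ring should be built only close to the product end.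

Two conventions are needed to follow the path: unless something else is named, an energy here is an electronic energy at B3LYP-D3(BJ)/def2-SVP in the gas phase, and a barrier is counted from the minimum at the reactant end of the path, and the bond orders are of Wiberg's kind, in the IAO basis.

Where do the atoms of the four-membered reacting ring stand at the start of the stretch? There the five-membered ring is still drawn by its own bonds, and the distance across it from C5 to C9 is the thing to look at: 1% into the stretch of the path in which the bonds change, the electronic energy at B3LYP-D3(BJ)/def2-SVP in the gas phase stands at 25.2 kcal/mol above the minimum at the reactant end of the path; C5-C9 is 2.06 Å long (bond order 0.02), C3-C5 is 1.50 Å long (0.96), C9-O1 is 1.51 Å long (0.92).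

The next place to look is the top of the profile, with the same three bonds in view. In the calculation, 53% into that stretch the energy stands at 93.6 kcal/mol; C5-C9 is 1.60 Å long (bond order 0.65), C3-C5 is 1.58 Å long (0.80), C9-O1 is 2.21 Å long (0.17).

Where on the path is that top? The transition state comes at 53% of the stretch of the path in which the bonds change. On the position, the blind forecast that the transition state would be late does not hold: judged by how far the bond changes have come, the transition state is central.

Do the bonds change one after the other? For the pair that closes the small ring and releases C3, along the path C3-C5 lags behind C5-C9. Between the carbon-oxygen bond and the new carbon-carbon bond, the blind forecast that C9-O1 would change before C5-C9 along the path has the numbers leaning its way: the bond orders put C9-O1 ahead at the transition state, though the lead is not wide enough on every measure for a firm call. The forecast that the path would run in two stages does not hold: the path has a single stage.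

How high is the climb? The path itself has a barrier in electronic energy above the minimum at the reactant end of the path at B3LYP-D3(BJ)/def2-SVP in the gas phase that comes to 93.6 kcal/mol. A single-point energy on the same geometries gives a barrier in electronic energy above the minimum at the reactant end of the path at ωB97M-V/def2-TZVP//B3LYP-D3(BJ)/def2-SVP in the gas phase that comes to 91.3 kcal/mol. For the height, the blind forecast of 50.0 kcal/mol for the barrier in electronic energy above the minimum at the reactant end of the path at B3LYP-D3(BJ)/def2-SVP in the gas phase was 43.6 kcal/mol too low.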